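`C[Si](C)(C)[C@H:3]1[C:7](=O)[CH:5]=[C:4]1C1OCCO1`

Which bonds have to be made here, which have to be broken, and what becomes of C7-C3? Read the step from left to right: `C[Si](C)(C)[C@H:3]1[C:7](=O)[CH:5]=[C:4]1C1OCCO1>>C[Si](C)(C)/[CH:3]=[C:4](/C1OCCO1)[CH:5]=[C:7]=O`. As drawn, from left to right, this step is an electrocyclic ring opening of a cyclobutenone to a vinylketene. On the left you have a four-membered carbon ring with a ketone and one ring double bond. On the right you have an open chain that ends in a ketene. Start with C7-C3, the single bond between the carbonyl carbon and its ring neighbour: it breaks. What forms? No two atoms that stand apart on the left are joined on the right. Now look along the chain. C4-C3 rises to a double bond, C5-C4 drops to a single bond, and C7-C5 rises to a double bond. C7 ends as the central carbon of the ketene, double-bonded to C5 and to oxygen. What sits at these atoms? C3 carries the trimethylsilyl group and one hydrogen, and it is a stereocentre on the left only. C4 carries the dioxolane ring, attached through the ring carbon between the two oxygens. C5 carries one hydrogen. In the product, the C4-C3 double bond is drawn with the trimethylsilyl group and C5 on the same side. A reaction energy is the difference between the reactant and the product, each at its lowest located minimum; the geometries come from B3LYP-D3(BJ)/def2-SVP and stay the same at both levels; all energies are electronic energies in the gas phase. From M06-2X/def2-TZVP to ωB97M-V/def2-TZVP this step's reaction energy goes from -4.2 kcal/mol to -2.0 kcal/mol: a shift of +2.2 kcal/mol. Over 919 counted steps of this class, the median shift is +2.5 kcal/mol and eight of ten fall between +2.0 kcal/mol and +3.1 kcal/mol; among those counted, this step lies inside that span. With a further step of this class in hand, add 2.5 kcal/mol to its reaction energy at M06-2X/def2-TZVP to estimate the one at ωB97M-V/def2-TZVP, with a margin of 0.6 kcal/mol, that span's farthest reach from its median; such a margin covers the move from one level to the other and says nothing of the error left at the second. For this step the rule yields -4.2 kcal/mol plus 2.5 kcal/mol, that is -1.7 kcal/mol, against -2.0 kcal/mol at ωB97M-V/def2-TZVP, 0.3 kcal/mol away, inside the margin.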